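The bonds that have to change in `C[C:9](/[C:6](O)=[CH:4]\O)=[CH:2]\N>>C[C:9]1=[C:6](O)[C@H:4](O)[C@@H:2]1N` are C4-C2, C6-C4, C6-C9 and C9-C2. A class here gathers steps in which the same bonds change; in this step a carbon-carbon bond forms, a carbon-carbon single bond becomes a double bond and two carbon-carbon double bonds become single bonds; its fellow members are steps that start from one molecule, from a public data set, recomputed here. Of a structure only the changing bonds, and which of them have an atom in common, decide on membership; 10 non-hydrogen atoms is the largest member's size. The reactant is an open-chain diene with a backbone of four carbon atoms: C2 is double-bonded to C9, C9 is singly bonded to C6, and C6 is double-bonded to C4. C2 carries an amino group and a hydrogen, C9 a methyl group, C6 a hydroxyl group, and C4 a hydroxyl group and a hydrogen. Each of the two double bonds is drawn with a defined configuration. C2 and C4 are the ends of the diene, and the reactant has no bond between them. At the saddle point the reacting atoms C2, C4, C6 and C9 form a ring of four atoms. The bond C4-C2 forms between the two ends. C6-C4 drops to a single bond, C9-C2 drops to a single bond, and C6-C9 rises to a double bond. The product is a cyclobutene, a carbocycle of four members with its double bond now between C6 and C9. C2 and C4 are new stereocentres in it, the first bearing the amino group and the second the hydroxyl group. On geometries from B3LYP-D3(BJ)/def2-SVP throughout: electronic energies in the gas phase, with barriers from the minimum at the reactant end of the path. Between B3LYP/def2-SVP and B3LYP-D3(BJ)/def2-SVP this step's barrier moves by -0.3 kcal/mol: from 37.1 kcal/mol to 36.8 kcal/mol. The class's own record, 388 steps computed alike: a median move of -0.5 kcal/mol, eight of ten from -1.2 kcal/mol to +0.1 kcal/mol: this step lies inside that span. A small median move, -0.5 kcal/mol: the allowance is what to mind; for a next step of this class computed alike, add the class's median to its barrier at B3LYP/def2-SVP and allow 0.7 kcal/mol either way for the barrier at B3LYP-D3(BJ)/def2-SVP: in the class itself that held for eight of ten or more of the steps. Two distances for this step: 0.3 kcal/mol between its barriers at B3LYP/def2-SVP and at B3LYP-D3(BJ)/def2-SVP as they stand, 0.2 kcal/mol once the median is added (36.6 kcal/mol): the latter is within the allowance. This step belongs to the 388 steps counted.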